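`Cl[C:2]1=[CH:7][CH2:6][C:3](=[O:1])[CH2:9]1`

Two bonds have to break: C6-C3 and C9-C3. C3 leaves the ring with O1 and ends up as `[C-]#[O+]`. C6-C7 rises to a double bond. C2-C9 rises to a double bond. C7-C2 drops to a single bond. I write the chloro case out in full: `Cl[C:2]1=[CH:7][CH2:6][C:3](=[O:1])[CH2:9]1>>[O+:1]#[C-:3].Cl[C:2]([CH:7]=[CH2:6])=[CH2:9]`. The starting ketone is a ring of five atoms, and what stays behind is a diene, `C=CC(=C)Cl`.

Now the one change. The group on C2 is chloro in one member. In the other member it is 2-fluorophenyl, and the ketone is `[O:1]=[C:3]1[CH2:6][CH:7]=[C:2](c2ccccc2F)[CH2:9]1`. Nothing else differs. C2 keeps all its neighbours, yet C2-C9 and C7-C2 both change order. C9 is bonded directly to C2, and C9 loses its bond to C3. C6 is joined to C2 through C7. I fix that map and move on.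

My questions are plain. How high is the barrier in each member? How evenly do the two breaking bonds go? Where does each step end?

I need energies now. Unless something else is named, an energy here is an electronic energy at ωB97M-V/def2-TZVP on geometries from B3LYP-D3(BJ)/def2-SVP in the gas phase, and a barrier is counted from the reactant at its lowest located minimum. I take the barrier next. In the calculation, from the chloro member to the 2-fluorophenyl member the barrier in electronic energy above the reactant at its lowest located minimum at ωB97M-V/def2-TZVP//B3LYP-D3(BJ)/def2-SVP in the gas phase goes up by 1.2 kcal/mol, from 55.8 kcal/mol to 57.0 kcal/mol.

Next come the transition states, bond by bond. I will need bond orders and charges for that. By bond order is meant the Wiberg bond order in the IAO basis, by charge the IAO charge, at B3LYP-D3(BJ)/def2-SVP.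

I start with C9-C3, the breaking bond next to the group. In the chloro member, does it stand further along than C6-C3? C6-C3 and C9-C3 are about equally far along at the transition state of the chloro member.

Now the evenness of the two bonds in each member. The chloro member has a synchronicity of 0.99 at the transition state of the chloro member. The 2-fluorophenyl member has a synchronicity of 0.94 at the transition state of the 2-fluorophenyl member.

Where on the path does each saddle point stand? The transition state is central in both members.

What about the overall progress of the breaking bonds, and the charges on C6, C9 and C3? The two members are about the same in the mean share of their change in bond order that the two breaking bonds have made, the charge on C6, the charge on C9 and the charge on C3, all at the transition state.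

I go on to the end of the step, with the ring gone and the two fragments apart. The reaction energy in electronic energy between the separate, relaxed molecules of the two sides at ωB97M-V/def2-TZVP//B3LYP-D3(BJ)/def2-SVP in the gas phase for the 2-fluorophenyl member, 26.5 kcal/mol, is higher than that for the chloro member, 24.0 kcal/mol.

One look remains, at the barriers on the level that built the geometries. The barrier in electronic energy above the reactant at its lowest located minimum at B3LYP-D3(BJ)/def2-SVP in the gas phase for the chloro member, 53.4 kcal/mol, is lower than that for the 2-fluorophenyl member, 55.6 kcal/mol.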